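How high is the barrier for this ring to lose carbon dioxide, and is there one number for it?

Start with the bonds in `CC(C)(C)[C:8]1=[CH:9][CH2:7][O:2][C:1](=O)[CH2:4]1`. C4-C1 breaks and C7-O2 breaks. C4-C8 rises to a double bond, C9-C7 rises to a double bond and O2-C1 rises to a double bond, while C8-C9 drops to a single bond. The reactant `CC(C)(C)C1=CCOC(=O)C1` is a six-membered ring, and it comes apart into the diene `C=CC(=C)C(C)(C)C` and carbon dioxide, `O=C=O`. The step drawn here, read from left to right, is a retro-hetero-Diels-Alder loss of carbon dioxide from a 3,6-dihydro-2-pyranone to a diene.

Two questions are open. How high is the saddle point of this step? And what happens to that height when the kind of energy or the starting point of the count changes?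

We need a convention first: what follows is electronic energy at ωB97M-V/def2-TZVP on geometries from B3LYP-D3(BJ)/def2-SVP in the gas phase wherever nothing else is named, with each barrier counted from the reactant at its lowest located minimum. On that footing the step has a barrier in electronic energy above the reactant at its lowest located minimum at ωB97M-V/def2-TZVP//B3LYP-D3(BJ)/def2-SVP in the gas phase that comes to 43.8 kcal/mol.

Now go through the kinds of energy in turn. With vibrations brought in at zero point, the calculation has a barrier in electronic energy with zero-point energy above the reactant at its lowest located minimum at ωB97M-V/def2-TZVP//B3LYP-D3(BJ)/def2-SVP in the gas phase that comes to 41.4 kcal/mol. Going from electronic energy to electronic energy with zero-point energy at B3LYP-D3(BJ)/def2-SVP in the gas phase lowers the barrier, counted from the reactant at its lowest located minimum, by 2.4 kcal/mol.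

Enthalpy is the next kind, and here the step has a barrier in enthalpy above the reactant at its lowest located minimum at ωB97M-V/def2-TZVP//B3LYP-D3(BJ)/def2-SVP in the gas phase that comes to 41.5 kcal/mol. Going from electronic energy to enthalpy at B3LYP-D3(BJ)/def2-SVP in the gas phase lowers the barrier, counted from the reactant at its lowest located minimum, by 2.3 kcal/mol.

Free energy is the next kind, and for this step the calculation finds a barrier in free energy (harmonic, 1 atm) above the reactant at its lowest located minimum at ωB97M-V/def2-TZVP//B3LYP-D3(BJ)/def2-SVP in the gas phase that comes to 41.4 kcal/mol. The free energy of activation is the gap between the saddle point and the starting state in that kind of energy, at a given temperature and standard state, and it is the quantity that enters the rate constant. Going from electronic energy to free energy (harmonic, 1 atm) at B3LYP-D3(BJ)/def2-SVP in the gas phase lowers the barrier, counted from the reactant at its lowest located minimum, by 2.4 kcal/mol.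

The treatment of low modes is the next choice, and with it the step has a barrier in free energy (low modes after Grimme, 1 atm) above the reactant at its lowest located minimum at ωB97M-V/def2-TZVP//B3LYP-D3(BJ)/def2-SVP in the gas phase that comes to 41.4 kcal/mol.

The standard state comes last. With harmonic modes, the saddle point stands at a barrier in free energy (harmonic, 1 M) above the reactant at its lowest located minimum at ωB97M-V/def2-TZVP//B3LYP-D3(BJ)/def2-SVP in the gas phase that comes to 41.4 kcal/mol. With both choices made, the computed value is a barrier in free energy (low modes after Grimme, 1 M) above the reactant at its lowest located minimum at ωB97M-V/def2-TZVP//B3LYP-D3(BJ)/def2-SVP in the gas phase that comes to 41.4 kcal/mol. Going from electronic energy to free energy (low modes after Grimme, 1 M) at B3LYP-D3(BJ)/def2-SVP in the gas phase lowers the barrier, counted from the reactant at its lowest located minimum, by 2.4 kcal/mol.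

From where is all this counted? The reactant is one molecule, so no complex of two partners comes into it. Up to now every count began at the reactant at its lowest located minimum. The minimum at the reactant end of the path is a starting point of its own, and from it the step has a barrier in electronic energy above the minimum at the reactant end of the path at ωB97M-V/def2-TZVP//B3LYP-D3(BJ)/def2-SVP in the gas phase that comes to 43.8 kcal/mol.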